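`CC(=O)OCc1ccc[n:4][c:6]1[N:1]=[N+:9]=[N-:3]>>CC(=O)OCc1ccc[n:4]2[c:6]1[n:1][n:9][n:3]2`

`CCc1ccc[n:4][c:6]1[N:1]=[N+:9]=[N-:3]>>CCc1ccc[n:4]2[c:6]1[n:1][n:9][n:3]2`

The two reactions drawn here belong to one class: read from left to right, each is an azide-tetrazole ring closure.

One change separates the two structures: the acetoxymethyl member carries an acetoxymethyl group on the ring where the ethyl member carries an ethyl group. Each group joins the ring through a methylene carbon; the acetoxymethyl group continues through an oxygen to an acetyl end, and the ethyl group ends in a methyl. Each reactant is a pyridine with an azide group beside the ring nitrogen. Labels, same for both members: the ring nitrogen is N4, and its neighbour C6 bears the azide chain N1, N9, N3, with the formal plus charge on N9 and the formal minus charge on the end atom N3. N4-N3 forms, and that is the one new bond in the drawing; no bond is drawn as breaking. The changed group stands on the other ring neighbour of C6. That carbon neither gains nor loses a bond, so the group sits further off from N4-N3, on neither of its atoms and next to neither. Each product is a five-membered tetrazole ring, four nitrogens and one carbon, fused to the six-membered ring. The atoms of the new ring are C6, N1, N9, N3 and N4, with C6 and N4 shared between the two rings.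

Each structure is optimised at B3LYP-D3(BJ)/def2-SVP, and the harmonic frequencies are computed on it at the same level; both members' barriers are counted from the reactant at its lowest located minimum; the level B3LYP-D3(BJ)/def2-SVP and the gas phase hold for every barrier here; a gap is called only where it is larger than 1.0 kcal/mol; for the free energies every molecule counts as an ideal gas at 1 atm and 298.15 K.

In electronic energy, the acetoxymethyl member has a barrier of 20.6 kcal/mol and the ethyl member one of 19.5 kcal/mol, a gap of 1.1 kcal/mol with the ethyl member as the lower.

In free energy one finds a barrier of 20.1 kcal/mol for the acetoxymethyl member and of 19.8 kcal/mol for the ethyl member, a gap of 0.3 kcal/mol: too close to call.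

The barriers move by -0.5 kcal/mol for the acetoxymethyl member and by +0.3 kcal/mol for the ethyl member between electronic energy and free energy; the gap between the two, counted as the ethyl member's barrier less the acetoxymethyl member's, changes from -1.1 kcal/mol to -0.3 kcal/mol, by 0.8 kcal/mol.

For the 424 pairs counted in this class, which 368 reactions make up, 0.3 kcal/mol is the median size of a barrier's move and 0.1 kcal/mol that of a gap's; eight of ten gaps move by 0.3 kcal/mol or less; where the gap is called in electronic energy, in 82 pairs, the order holds in free energy in 79, turns in none and is too close to call in 3; this pair is one of those counted.

With a further pair of the class in view, the estimate of the gap in free energy is the gap in electronic energy, to within 0.3 kcal/mol in eight cases of ten; the barriers themselves move at least twice as far: 0.3 kcal/mol in the median against 0.1 kcal/mol; these numbers leave aside how near the harmonic treatment comes to the truth.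

For this pair the gap's move is 0.8 kcal/mol: beyond the 0.3 kcal/mol of eight in ten; the pair's order, called in electronic energy, comes too close to call in free energy.

How often such an estimate holds was counted on some computed cases of the class; for further cases it may hold less often.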